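How far does the barrier of the step drawn below differ from level to level, on geometries optimised at one level only? In `O=[C:1]=[CH:8]Br`, C8 bears a bromine atom and a hydrogen and is doubly bonded to C1, which carries an oxygen. In `CC(C)[C:7](C)=[C:6]=O`, C7 bears a methyl and an isopropyl group and is doubly bonded to C6, which carries the other oxygen. The reaction as drawn is `O=[C:1]=[CH:8]Br.CC(C)[C:7](C)=[C:6]=O>>CC(C)[C@:7]1(C)[C:1](=O)[C@@H:8](Br)[C:6]1=O`. The product has a four-membered ring of C7, C1, C8 and C6, with an oxygen on C1 and on C6, the bromine on C8, and the methyl and isopropyl groups on C7. Two bonds form: C8-C6 and C1-C7. In the same step, C8-C1 drops to a single bond and C7-C6 drops to a single bond. The step drawn here, read from left to right, is a [2+2] cycloaddition of two ketenes to a cyclobutane-1,3-dione.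

What is the barrier at the level of the geometries, and what is the reaction energy there? What does each other level give, and how large is the shift against the geometries' own level? The saddle point and the minima on both sides were optimised at B3LYP-D3(BJ)/def2-SVP; each other level below is a single point on those geometries. The level is B3LYP-D3(BJ)/def2-SVP in the gas phase and the energies are given in electronic energy, unless something else is named; a barrier is counted from the separated molecules. The calculation starts from a barrier in electronic energy above the separated molecules at B3LYP-D3(BJ)/def2-SVP in the gas phase that comes to 18.2 kcal/mol. For the whole step it has a reaction energy of -34.3 kcal/mol in electronic energy between the separate, relaxed molecules of the two sides at B3LYP-D3(BJ)/def2-SVP in the gas phase.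

One functional after another comes next, beginning in the same basis set. On those geometries the step has a barrier in electronic energy above the separated molecules at B3LYP/def2-SVP//B3LYP-D3(BJ)/def2-SVP in the gas phase that comes to 25.4 kcal/mol. The whole step carries a reaction energy of -26.6 kcal/mol in electronic energy between the separate, relaxed molecules of the two sides at B3LYP/def2-SVP//B3LYP-D3(BJ)/def2-SVP in the gas phase. Going from B3LYP-D3(BJ)/def2-SVP to B3LYP/def2-SVP//B3LYP-D3(BJ)/def2-SVP, in electronic energy in the gas phase, raises the barrier, counted from the separated molecules, by 7.2 kcal/mol.

A different basis set comes next. On the same geometries the step has a barrier in electronic energy above the separated molecules at B3LYP-D3(BJ)/6-31G(d)//B3LYP-D3(BJ)/def2-SVP in the gas phase that comes to 17.1 kcal/mol. For the whole step there is a reaction energy of -36.0 kcal/mol in electronic energy between the separate, relaxed molecules of the two sides at B3LYP-D3(BJ)/6-31G(d)//B3LYP-D3(BJ)/def2-SVP in the gas phase.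

Another basis set follows. The climb to the saddle point now appears as a barrier in electronic energy above the separated molecules at B3LYP-D3(BJ)/def2-TZVP//B3LYP-D3(BJ)/def2-SVP in the gas phase that comes to 20.6 kcal/mol. The two sides of the step are separated by a reaction energy of -27.1 kcal/mol in electronic energy between the separate, relaxed molecules of the two sides at B3LYP-D3(BJ)/def2-TZVP//B3LYP-D3(BJ)/def2-SVP in the gas phase. Going from B3LYP-D3(BJ)/def2-SVP to B3LYP-D3(BJ)/def2-TZVP//B3LYP-D3(BJ)/def2-SVP, in electronic energy in the gas phase, raises the barrier, counted from the separated molecules, by 2.4 kcal/mol.

Last comes a different functional in that basis set. The whole step here has a reaction energy of -32.6 kcal/mol in electronic energy between the separate, relaxed molecules of the two sides at ωB97X-D/def2-TZVP//B3LYP-D3(BJ)/def2-SVP in the gas phase. The climb to the saddle point is a barrier in electronic energy above the separated molecules at ωB97X-D/def2-TZVP//B3LYP-D3(BJ)/def2-SVP in the gas phase that comes to 24.9 kcal/mol. Going from B3LYP-D3(BJ)/def2-SVP to ωB97X-D/def2-TZVP//B3LYP-D3(BJ)/def2-SVP, in electronic energy in the gas phase, raises the barrier, counted from the separated molecules, by 6.8 kcal/mol.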